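Which bonds have to be made and broken in `CC(=O)[N-:9][N+:2](C)=[CH2:7].C[CH:8]=[CH2:1]>>CC(=O)[N:9]1[N:2](C)[CH2:7][C@@H:8](C)[CH2:1]1`?

The step drawn here, read from left to right, is a 1,3-dipolar cycloaddition of an azomethine imine to an alkene.

Two bonds have to be made: C7-C8 and N9-C1. No bond has to be broken outright: C7-N2, drawn double in the azomethine imine, drops to a single bond, and C8-C1, drawn double in the alkene, drops to a single bond as well. The azomethine imine is `[CH2:7]=[N+:2](C)[N-:9]C(C)=O`. Its middle atom, N2, carries the positive charge and a methyl group, and it is double-bonded to the methylene carbon C7. Its other end, N9, carries the negative charge and an acetyl group, and it is singly bonded to N2. The alkene is propene, `[CH2:1]=[CH:8]C`: C8 bears a methyl group and one hydrogen, and C1 is the methylene end. The product, `CC(=O)[N:9]1[CH2:1][C@H:8](C)[CH2:7][N:2]1C`, is a ring of five atoms, N9, N2, C7, C8 and C1. It carries no formal charges, and C8 is drawn as a stereocentre.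

The structures are the gas-phase ones throughout, and a solvent model is laid on them in single-point calculations; every barrier is taken from the separated molecules; the level is B3LYP-D3(BJ)/def2-SVP throughout, and the kind of energy is electronic. For this step a barrier of 8.2 kcal/mol in the gas phase stands beside one of 10.1 kcal/mol in a conductor-like polarizable continuum model of acetonitrile, and the shift is +1.9 kcal/mol. Looking at all 221 counted steps of this class, the median shift of the barrier is +3.0 kcal/mol; eight of ten lie between +1.4 kcal/mol and +5.1 kcal/mol; this step belongs to those counted and lies within that span. Turning to a further step of this class, the class's rule gives that step's barrier in the conductor-like model of acetonitrile as the one in the gas phase plus 3.0 kcal/mol, the margin being 2.1 kcal/mol (so far does the span reach from its median); the margin speaks of the shift alone and leaves open whether the continuum model is right; at 2.1 kcal/mol the margin is over half of the median's 3.0 kcal/mol: the rule says which way the barrier shifts rather than how far. Taking this step as the case, 8.2 kcal/mol plus 3.0 kcal/mol is 11.2 kcal/mol, beside 10.1 kcal/mol computed in the conductor-like model of acetonitrile; the two lie 1.1 kcal/mol apart, inside the margin; had nothing been added, 1.9 kcal/mol would lie between the two.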